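Start with what sits on the reacting atoms. The first partner, `[CH:1]#[N+:4][CH2-:2]`, is a three-atom chain: C1 carries one hydrogen and is drawn with a triple bond to the positively charged N4, and N4 is joined to the methylene carbon C2, which is drawn with the negative charge. The second partner, `COC(=O)[C:6](CO)=[CH2:9]`, is an alkene. Its carbon C9 is a plain methylene end with nothing but hydrogens on it. Its other carbon, C6, carries both the methyl ester group and the hydroxymethyl group.

The product, `COC(=O)[C@@:6]1(CO)[CH2:2][N:4]=[CH:1][CH2:9]1`, is a five-membered ring. In it C6 has become a quaternary stereocentre that still holds the ester and the hydroxymethyl arm. Two bonds form: C1-C9 is a new bond between the chain's hydrogen-bearing carbon and the free methylene end of the alkene, and C2-C6 is a new bond between the charged methylene and the carbon with two substituents. Within the alkene, C9-C6 drops to a single bond. The carbon-nitrogen double bond of the product lies between N4 and C1.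

Several things are open. Where on the path does the transition state lie? How high is the barrier? How far has each of the two new bonds come at the points along the way? Is there one stage or are there several?

Two conventions are needed for what comes next. For the bonds, bond orders are Wiberg bond orders in the IAO basis. For the energies, what follows is electronic energy at B3LYP-D3(BJ)/def2-SVP in the gas phase wherever nothing else is named, with each barrier counted from the complex of the two partners.

Begin at the reactant end and look at the two carbon-carbon gaps that have to close. The calculation finds that at 1% of the stretch of the path in which the bonds change the electronic energy at B3LYP-D3(BJ)/def2-SVP in the gas phase is 1.4 kcal/mol above the complex of the two partners, with C1-C9 at 2.64 Å (bond order 0.11), C2-C6 at 2.91 Å (0.04).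

The next thing to locate is the top of the hill. Along this path, the transition state lies at 25% of the stretch of the path in which the bonds change, and judged by how far the bond changes have come, the transition state is early. The climb itself comes out as a barrier of 3.3 kcal/mol in electronic energy above the complex of the two partners at B3LYP-D3(BJ)/def2-SVP in the gas phase. A single-point energy on the same geometries gives a barrier of 5.1 kcal/mol in electronic energy above the complex of the two partners at ωB97M-V/def2-TZVP//B3LYP-D3(BJ)/def2-SVP in the gas phase.

Then the two new bonds, each taken by itself. For the bond to the unsubstituted alkene end, C1-C9 is half changed at 40% of the stretch of the path in which the bonds change. For the bond to the carbon with the ester, C2-C6 is half changed at 60% of that stretch. As to the shape of the whole profile, the path has a single stage.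

What remains is the product end of the path. The things to look at there are the same two distances, now inside a ring that is closing, and the energy relative to the starting complex. In the computed path, at 96% of the stretch of the path in which the bonds change the electronic energy at B3LYP-D3(BJ)/def2-SVP in the gas phase is 50.8 kcal/mol below the complex of the two partners, with C1-C9 at 1.53 Å (bond order 0.99), C2-C6 at 1.81 Å (0.82).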